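I start from the drawing of the reactant, `N[O:4][C@H:1](O)[C:7](O)=[O:6]`. C1 bears a hydrogen, a hydroxyl group, the oxygen O4 and the carbon C7. O4 carries an amino group on its other side. C7 is the carbon of a carboxylic acid group: it holds a hydroxyl group and the double bond to O6.

Now the product, `N[O:4][C@@:7]1(O)[O:6][C@H:1]1O`. O4, with its amino group, sits on C7. O6 is joined to both C7 and C1, so C1, C7 and O6 make a ring of three atoms as drawn.

I list the changes. C1-O4 breaks. C7-O4 forms. C1-O6 forms. C7-O6 drops to a single bond. The aminooxy group moves from one carbon to its neighbour, and the carbonyl oxygen goes the opposite way.

At the saddle point the reacting atoms C1, O4, C7 and O6 form a ring of four atoms.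

Next I need energies, and I fix the convention: the level is B3LYP-D3(BJ)/def2-SVP in the gas phase and the energies are given in electronic energy, unless something else is named; a barrier is counted from the minimum at the reactant end of the path.

I note how the numbers were made. The saddle point and the minima on both sides were optimised at one level. Every other level is a single point on those geometries.

What is open? How high is the barrier at the geometry's own level? What does each of the other levels give for it? Which way does each shift point, and by how much?

I take the barriers as one list: on the geometries optimised at B3LYP-D3(BJ)/def2-SVP, the saddle point's and those of the minima on both sides, the barrier in electronic energy above the minimum at the reactant end of the path in the gas phase comes to 59.7 kcal/mol at B3LYP-D3(BJ)/def2-SVP, 59.7 kcal/mol at B3LYP/def2-SVP, 63.2 kcal/mol at M06-2X/def2-TZVP and 61.0 kcal/mol at ωB97M-V/def2-TZVP.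

Then the reaction energies, in the same order of levels. At the geometry's own level the calculation finds a 31.0 kcal/mol reaction energy in electronic energy between the minima at the two ends of the path at B3LYP-D3(BJ)/def2-SVP in the gas phase. With the dispersion term left out, I get a 30.3 kcal/mol reaction energy in electronic energy between the minima at the two ends of the path at B3LYP/def2-SVP//B3LYP-D3(BJ)/def2-SVP in the gas phase. The third entry is a 27.2 kcal/mol reaction energy in electronic energy between the minima at the two ends of the path at M06-2X/def2-TZVP//B3LYP-D3(BJ)/def2-SVP in the gas phase. The fourth is a 28.9 kcal/mol reaction energy in electronic energy between the minima at the two ends of the path at ωB97M-V/def2-TZVP//B3LYP-D3(BJ)/def2-SVP in the gas phase.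

Now the shifts of the barrier, one level at a time. Set against B3LYP-D3(BJ)/def2-SVP, B3LYP/def2-SVP//B3LYP-D3(BJ)/def2-SVP moves the barrier, counted from the minimum at the reactant end of the path, by 0.0 kcal/mol, which counts as about the same, both in electronic energy in the gas phase. Set against B3LYP-D3(BJ)/def2-SVP, M06-2X/def2-TZVP//B3LYP-D3(BJ)/def2-SVP raises the barrier, counted from the minimum at the reactant end of the path, by 3.6 kcal/mol, both in electronic energy in the gas phase. Set against B3LYP-D3(BJ)/def2-SVP, ωB97M-V/def2-TZVP//B3LYP-D3(BJ)/def2-SVP raises the barrier, counted from the minimum at the reactant end of the path, by 1.3 kcal/mol, both in electronic energy in the gas phase.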